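At the reactant end of the path lies a five-membered carbon ring, `CO[C:8](=O)[C@@:2]1(C)[CH:5]=[CH:3][CH:6]=[C:4]1OC(C)=O`. C2 is the ring atom with four carbon neighbours: C5 and C4 in the ring, the methyl group, and C8, the carbonyl carbon of the methyl ester. C5-C3 and C6-C4 are drawn as double bonds. C4 carries the acetoxy group, and C5, C3 and C6 each carry one hydrogen.

The step as drawn is `CO[C:8](=O)[C@@:2]1(C)[CH:5]=[CH:3][CH:6]=[C:4]1OC(C)=O>>CO[C:8](=O)[C@@H:5]1[C:2](C)=[C:4](OC(C)=O)[CH:6]=[CH:3]1`. As drawn, from left to right, this step is a [1,5]-sigmatropic shift of an acyl group around a cyclopentadiene ring.

Reading the two sides against each other, C8-C5 forms and C8-C2 breaks, and the ester group stands on C5 on the right-hand side. The ring stays five-membered and its atoms keep their sequence: C2, C5, C3, C6, C4. The methyl group stays on C2, the acetoxy group stays on C4, and the hydrogen on C5 stays there too. In the drawing, C5-C3 drops to a single bond, C6-C4 drops to a single bond, C2-C4 rises to a double bond and C3-C6 rises to a double bond. The stereocentre of the drawing passes from C2 to C5.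

Numbers now join the drawing. The setting, unless another is named: electronic energy, B3LYP-D3(BJ)/def2-SVP, the gas phase, with a barrier measured from the minimum at the reactant end of the path. The bond orders are of Wiberg's kind, in the IAO basis. The atom to watch is C8, with C5 and C2 as its two ring partners. Where do these atoms stand near the start of the stretch in which the bonds change, and how high is the energy there? Once 1% of the stretch of the path in which the bonds change lies behind, the electronic energy at B3LYP-D3(BJ)/def2-SVP in the gas phase has come to 9.1 kcal/mol above the minimum at the reactant end of the path; C8-C5 measures 2.24 Å (bond order 0.06), C8-C2 measures 1.57 Å (0.86).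

Where along that stretch does the transition state lie? The transition state is reached at 47% of the stretch of the path in which the bonds change.

How high does the transition state stand? The climb comes out as a barrier of 28.7 kcal/mol above the minimum at the reactant end of the path, in electronic energy at B3LYP-D3(BJ)/def2-SVP in the gas phase. Beside it stands a barrier of 30.2 kcal/mol above the minimum at the reactant end of the path, in electronic energy at ωB97M-V/def2-TZVP//B3LYP-D3(BJ)/def2-SVP in the gas phase.

How far has the change in bond order come at this point? At the transition state the two forming and breaking bonds stand, on average, at 50% of their change in bond order; under 40% counts as early and over 60% as late, so it is central; the per cent of the stretch measures something else, the place on the way. The path has a single stage.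

C8 is the atom to watch once more. How do C8-C5 and C8-C2 stand near the close of the stretch, and at what energy? Once 97% of the stretch of the path in which the bonds change lies behind, the electronic energy at B3LYP-D3(BJ)/def2-SVP in the gas phase has come to 7.9 kcal/mol above the minimum at the reactant end of the path; C8-C5 measures 1.56 Å (bond order 0.87), C8-C2 measures 2.26 Å (0.05).

At 97% of that stretch the path is not yet at its end: the energy there lies 10.2 kcal/mol above the minimum at the product end of the path. Last comes a reaction energy that comes to -2.3 kcal/mol between the minima at the two ends of the path, in electronic energy at B3LYP-D3(BJ)/def2-SVP in the gas phase.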